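I start with the drawing: `c1ccc([N-:1][N+:7]#[CH:4])cc1.COCC[C:3]#[CH:9]>>COCC[c:3]1[n:1](-c2ccccc2)[n:7][cH:4][cH:9]1`. N1 carries the phenyl ring and the formal negative charge. N7 carries the formal positive charge. C4, at the far end of that chain, bears only a hydrogen. On the alkyne, C3 bears the methoxyethyl chain and C9 bears a hydrogen. The step drawn here, read from left to right, is a 1,3-dipolar cycloaddition of a nitrile imine to an alkyne. Two bonds must form, C4-C9 and N1-C3. I commit to those two. The product is a ring of five atoms with two neighbouring nitrogens. The phenyl ring stays on N1 and the chain stays on C3.

How high should the climb be from these structures? The forecaster reasoned that the dipole would be high in energy. It reasoned that the phenyl group on N1 would stabilise it somewhat, and that the bare carbon C4 would stay reactive. The forecaster expected the remote ether oxygen to play no electronic part. It expected the cost of the climb to lie mainly in bending the dipole. The forecaster expected the step to release energy because two pi bonds would be traded for two sigma bonds as a new ring closes. It also expected the phenyl conjugation in the dipole to trim that release.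

Now I need an energy. Unless something else is named, an energy here is an electronic energy at ωB97M-V/def2-TZVP on geometries from B3LYP-D3(BJ)/def2-SVP in the gas phase and a barrier is counted from the separated molecules. How high is the saddle point? The calculation gives an 8.6 kcal/mol barrier above the separated molecules, in electronic energy at ωB97M-V/def2-TZVP//B3LYP-D3(BJ)/def2-SVP in the gas phase. The blind forecast of 13.0 kcal/mol for the barrier in electronic energy above the separated molecules at ωB97M-V/def2-TZVP//B3LYP-D3(BJ)/def2-SVP in the gas phase was 4.4 kcal/mol too high.

That settles one zero, so I move it. Now I get a 13.1 kcal/mol barrier above the complex of the two partners, in electronic energy at ωB97M-V/def2-TZVP//B3LYP-D3(BJ)/def2-SVP in the gas phase. The distance between the two zeros can also be read at the geometry's own level. Counted from the complex of the two partners the barrier in electronic energy at B3LYP-D3(BJ)/def2-SVP in the gas phase is 6.0 kcal/mol higher than counted from the separated molecules. The depth of the complex is no sharp number here: in a double-zeta basis close partners borrow each other's basis functions, and that lowers both the complex and the transition state by a few kcal/mol against the separated molecules.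

Next I keep the structures fixed and change only the method. I go through the methods one at a time. Level after level on the same structures (the saddle point and the minima on both sides, from B3LYP-D3(BJ)/def2-SVP), the barrier in electronic energy above the separated molecules in the gas phase reads 4.3 kcal/mol at B3LYP-D3(BJ)/def2-SVP, 6.3 kcal/mol at PBE0-D3(BJ)/def2-TZVP, 7.3 kcal/mol at ωB97X-D/6-311+G(d,p) and 8.6 kcal/mol at ωB97M-V/def2-TZVP. I write the shifts down one by one. Set against B3LYP-D3(BJ)/def2-SVP, PBE0-D3(BJ)/def2-TZVP//B3LYP-D3(BJ)/def2-SVP raises the barrier, counted from the separated molecules, by 2.0 kcal/mol; both barriers are in electronic energy in the gas phase. Next, set against B3LYP-D3(BJ)/def2-SVP, ωB97X-D/6-311+G(d,p)//B3LYP-D3(BJ)/def2-SVP raises the barrier, counted from the separated molecules, by 3.0 kcal/mol; both barriers are in electronic energy in the gas phase.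

Where does the step lead? My opening figure is a reaction energy of -100.1 kcal/mol between the minima at the two ends of the path, in electronic energy at B3LYP-D3(BJ)/def2-SVP in the gas phase. Next comes a reaction energy of -104.0 kcal/mol between the minima at the two ends of the path, in electronic energy at ωB97M-V/def2-TZVP//B3LYP-D3(BJ)/def2-SVP in the gas phase. Then I note a reaction energy of -109.9 kcal/mol between the separate, relaxed molecules of the two sides, in electronic energy at ωB97M-V/def2-TZVP//B3LYP-D3(BJ)/def2-SVP in the gas phase. The blind forecast of -72.0 kcal/mol for the reaction energy in electronic energy between the separate, relaxed molecules of the two sides at ωB97M-V/def2-TZVP//B3LYP-D3(BJ)/def2-SVP in the gas phase was 37.9 kcal/mol too high.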